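What barrier, what lengths of the forming bonds and what look of the transition state belong to the step `CCC[C:3]#[N+:2][S-:6].C[C:7]#[C:9]C=O>>CCC[c:3]1[n:2][s:6][c:9](C=O)[c:7]1C`?

The forecaster pictured a short-lived and electron-rich dipole meeting a triple bond drained of electron density by a formyl group. As drawn, from left to right, this step is a 1,3-dipolar cycloaddition of a nitrile sulfide to an alkyne. Partner A is `CCC[C:3]#[N+:2][S-:6]`, which bears N2, C3 and S6, and partner B is `C[C:7]#[C:9]C=O`, which bears C7 and C9.

The structures can be read atom by atom. In partner A, C3 carries the propyl chain and is triply bonded to N2. N2 bears the formal positive charge, and S6, bonded to N2, bears the formal negative charge. The two ends of partner A are therefore a carbon and a sulfur. In partner B, C7 carries the methyl group, C9 carries the formyl group, and a triple bond joins C7 and C9. Two bonds form, C3-C7 and S6-C9, and no bond is drawn as breaking. The product is drawn with a five-membered ring of three carbons, one nitrogen and one sulfur. That ring runs through C3, N2, S6, C9 and C7 and closes back on C3. The formyl group stays on C9, the methyl group on C7 and the propyl chain on C3.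

The forecaster reasoned that this pairing should be a good donor-acceptor match, and it expected that match to keep the barrier down. For the lengths, the forecaster reasoned that large sulfur would form long bonds, so S6-C9 should remain far apart at the transition state. The forecaster expected the carbon-carbon contact C3-C7 to be the shorter of the two. It mistook C9 for the site that the formyl group makes electrophilic, which is really the far carbon C7, but reasoned that the new bond to C9 would come from soft sulfur and stay long. The forecaster concluded that a barrier kept down and a strongly exothermic closure should place the transition state early. It pictured the triple bonds still only slightly bent and the ring not yet assembled.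

Now the calculation. The optimised saddle point has a single imaginary frequency of 337i cm-1. The path has a single stage.

The carbon-carbon contact is the place to begin, and the computed structure has C3-C7 measuring 2.25 Å at the transition state; the forecast of 2.25 Å for C3-C7 is exactly the calculated value and counts as a hit. The contact to sulfur appears in the same structure as S6-C9 measuring 2.81 Å. The forecast of 2.55 Å for S6-C9 is 0.26 Å shorter than the calculated value. For comparison with the finished ring, the product has C3-C7 measuring 1.44 Å at the product end of the path and S6-C9 measuring 1.74 Å.

Distances alone leave open how far the electrons have moved. By bond order is meant the Wiberg bond order in the IAO basis, by charge the IAO charge, at B3LYP-D3(BJ)/def2-SVP. The saddle point carries C3-C7 with a bond order of 0.26 at the transition state and S6-C9 with a bond order of 0.17. Among the bonds already present in the partners, the same structure has C3-N2 with a bond order of 2.19 and C7-C9 with a bond order of 2.48. Expressed as progress, C3-C7 has made 21% of its change in bond order, and S6-C9 has made 15% of its change in bond order. The two forming bonds have made 18% of their change in bond order on average, and the structure has a synchronicity of 0.83 at the transition state. The motion across the saddle point has its own measure: of the stretching of the two forming bonds in the imaginary mode, C3-C7 makes up 84%. The blind forecast that the transition state would be early holds: the saddle point is early.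

The frontier orbitals come next. Partner A has the HOMO of partner A at -5.7 eV at B3LYP-D3(BJ)/def2-SVP and the LUMO of partner A at -0.2 eV at B3LYP-D3(BJ)/def2-SVP. Partner B has the HOMO of partner B at -7.4 eV at B3LYP-D3(BJ)/def2-SVP and the LUMO of partner B at -1.8 eV at B3LYP-D3(BJ)/def2-SVP. The gap from the HOMO of partner A to the LUMO of partner B at B3LYP-D3(BJ)/def2-SVP, 3.9 eV, is smaller than the gap from the HOMO of partner B to the LUMO of partner A at B3LYP-D3(BJ)/def2-SVP, 7.1 eV. Turning to charge, partner A has given up 0.11 e of charge at the transition state, and partner B has taken up 0.11 e of charge at the transition state.

The energies of the step stand on one convention: barriers are counted from the complex of the two partners; unless something else is named they are given in electronic energy, in the gas phase, at ωB97M-V/def2-TZVP//B3LYP-D3(BJ)/def2-SVP. The step as a whole comes with a reaction energy of -75.8 kcal/mol in electronic energy between the minima at the two ends of the path at ωB97M-V/def2-TZVP//B3LYP-D3(BJ)/def2-SVP in the gas phase.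

Reaching the saddle point costs each partner distortion, and the electronic distortion energy of partner A at B3LYP-D3(BJ)/def2-SVP in the gas phase, 12.0 kcal/mol, is larger than that of partner B, 8.8 kcal/mol. The distorted partners then meet with an electronic interaction energy of -15.6 kcal/mol between the two distorted partners at the transition state at B3LYP-D3(BJ)/def2-SVP in the gas phase. The 12.0 kcal/mol of electronic energy to distort partner A, the 8.8 kcal/mol of electronic energy to distort partner B and the electronic interaction energy of -15.6 kcal/mol between them add up to the barrier of 5.2 kcal/mol in electronic energy above the separated molecules at B3LYP-D3(BJ)/def2-SVP in the gas phase.

In the calculation, the height asked about in the question is a 19.6 kcal/mol barrier in electronic energy above the complex of the two partners at ωB97M-V/def2-TZVP//B3LYP-D3(BJ)/def2-SVP in the gas phase. The blind forecast of 11.0 kcal/mol for the barrier in electronic energy above the complex of the two partners at ωB97M-V/def2-TZVP//B3LYP-D3(BJ)/def2-SVP in the gas phase lies 8.6 kcal/mol under the calculated value.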